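`CN(C)[C:5](=[CH2:8])[O:6][CH2:9]/[CH:7]=[CH:2]/C=O`

Bonds to keep straight: C8-C2 forms and O6-C9 breaks. Alongside these, C5-O6 rises to a double bond and C9-C7 rises to a double bond, while C8-C5 drops to a single bond and C7-C2 drops to a single bond. The whole reaction with labels is `CN(C)[C:5](=[CH2:8])[O:6][CH2:9]/[CH:7]=[CH:2]/C=O>>CN(C)[C:5]([CH2:8][C@H:2](C=O)[CH:7]=[CH2:9])=[O:6]`.

Reading the reactant `CN(C)[C:5](=[CH2:8])[O:6][CH2:9]/[CH:7]=[CH:2]/C=O`: C5 carries the dimethylamino group, the methylene end C8 and the oxygen O6. O6 is tied to the methylene C9, then come C7 and C2, and C2 bears the aldehyde group. The chain C8, C5, O6, C9, C7, C2 has six members, so joining its two ends while cutting the link in the middle moves the allyl part from oxygen to carbon. In the product `CN(C)[C:5]([CH2:8][C@H:2](C=O)[CH:7]=[CH2:9])=[O:6]` C5 has become an amide carbonyl carbon, C2 is a stereocentre holding the aldehyde group, and C7 and C9 make a vinyl group.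

At the saddle point the reacting atoms form a ring of six atoms, in a boat shape, with the aldehyde carbonyl group s-cis to the reacting C7-C2 double bond. Its geometry and those of the minima on both sides come from B3LYP-D3(BJ)/def2-SVP in the gas phase; each other level is a single point on these structures.

Questions for myself. How high is the barrier at the geometry's own level? What does each other level make of it, and of the reaction energy?

Convention before any energy: barriers are counted from the reactant at its lowest located minimum; unless something else is named they are given in electronic energy, in the gas phase, at B3LYP-D3(BJ)/def2-SVP. The saddle point of this step stands at a barrier in electronic energy above the reactant at its lowest located minimum at B3LYP-D3(BJ)/def2-SVP in the gas phase that comes to 21.0 kcal/mol. For the two sides the calculation finds a -29.5 kcal/mol reaction energy in electronic energy between the separate, relaxed molecules of the two sides at B3LYP-D3(BJ)/def2-SVP in the gas phase.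

Next functional, same basis set: here I get a barrier in electronic energy above the reactant at its lowest located minimum at PBE0-D3(BJ)/def2-SVP//B3LYP-D3(BJ)/def2-SVP in the gas phase that comes to 24.4 kcal/mol. As a shift, going from B3LYP-D3(BJ)/def2-SVP to PBE0-D3(BJ)/def2-SVP//B3LYP-D3(BJ)/def2-SVP, in electronic energy in the gas phase, raises the barrier, counted from the reactant at its lowest located minimum, by 3.4 kcal/mol. The reaction energy comes out as a -31.0 kcal/mol reaction energy in electronic energy between the separate, relaxed molecules of the two sides at PBE0-D3(BJ)/def2-SVP//B3LYP-D3(BJ)/def2-SVP in the gas phase.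

Third functional, still the same basis set: the computed result is a barrier in electronic energy above the reactant at its lowest located minimum at ωB97X-D/def2-SVP//B3LYP-D3(BJ)/def2-SVP in the gas phase that comes to 28.4 kcal/mol. Against the geometry's own level, going from B3LYP-D3(BJ)/def2-SVP to ωB97X-D/def2-SVP//B3LYP-D3(BJ)/def2-SVP, in electronic energy in the gas phase, raises the barrier, counted from the reactant at its lowest located minimum, by 7.4 kcal/mol. Across the step there is a -32.0 kcal/mol reaction energy in electronic energy between the separate, relaxed molecules of the two sides at ωB97X-D/def2-SVP//B3LYP-D3(BJ)/def2-SVP in the gas phase.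

Finally the other basis set with that third functional, which yields a barrier in electronic energy above the reactant at its lowest located minimum at ωB97X-D/def2-TZVP//B3LYP-D3(BJ)/def2-SVP in the gas phase that comes to 28.7 kcal/mol. Its reaction energy is a -30.6 kcal/mol reaction energy in electronic energy between the separate, relaxed molecules of the two sides at ωB97X-D/def2-TZVP//B3LYP-D3(BJ)/def2-SVP in the gas phase. For the shift, going from B3LYP-D3(BJ)/def2-SVP to ωB97X-D/def2-TZVP//B3LYP-D3(BJ)/def2-SVP, in electronic energy in the gas phase, raises the barrier, counted from the reactant at its lowest located minimum, by 7.8 kcal/mol.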